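`Fc1ccc([C:7]#[N+:2][N-:9][C:3](C(F)(F)F)=[CH2:1])cc1`

Notes to self, for when I come back to this. One end of the chain is C7, which carries a para-fluorophenyl ring and is triply bonded to N2. The other end is C1, a methylene end, double-bonded to C3. C3 carries the trifluoromethyl group and is joined to N9. N2 bears the formal plus charge, N9 the formal minus.

The reaction as drawn is `Fc1ccc([C:7]#[N+:2][N-:9][C:3](C(F)(F)F)=[CH2:1])cc1>>Fc1ccc([C:7]2=[N:2][N:9]=[C:3](C(F)(F)F)[CH2:1]2)cc1`. The C7-C1 bond forms. C7-N2 drops to a double bond, C3-C1 drops to a single bond, and N9-C3 rises to a double bond. The product ring has five atoms: C7, N2, N9, C3 and C1. As drawn, from left to right, this step is a 1,5-electrocyclisation of an N-vinyl nitrile imine.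

The saddle point and the minima on both sides were optimised at B3LYP-D3(BJ)/def2-SVP, and every other level here is a single point on those geometries. What does each of those levels do to the barrier? How high is the barrier at each one? And what energy separates the two ends of the path?

For the bookkeeping, unless something else is named, barriers are counted from the minimum at the reactant end of the path and given in electronic energy, in the gas phase, at B3LYP-D3(BJ)/def2-SVP. Start with the level that shares its name stem with the geometry's own: set against B3LYP-D3(BJ)/def2-SVP, B3LYP/6-31G(d)//B3LYP-D3(BJ)/def2-SVP moves the barrier, counted from the minimum at the reactant end of the path, by 1.0 kcal/mol: the two values count as about the same; both barriers are in electronic energy in the gas phase. Then a different functional on the same basis set: set against B3LYP-D3(BJ)/def2-SVP, PBE0-D3(BJ)/def2-SVP//B3LYP-D3(BJ)/def2-SVP moves the barrier, counted from the minimum at the reactant end of the path, by 0.1 kcal/mol: the two values count as about the same; both barriers are in electronic energy in the gas phase. The last two levels share a different basis set. For the first of these, set against B3LYP-D3(BJ)/def2-SVP, ωB97X-D/def2-TZVP//B3LYP-D3(BJ)/def2-SVP lowers the barrier, counted from the minimum at the reactant end of the path, by 1.1 kcal/mol; both barriers are in electronic energy in the gas phase. For the second, set against B3LYP-D3(BJ)/def2-SVP, ωB97M-V/def2-TZVP//B3LYP-D3(BJ)/def2-SVP lowers the barrier, counted from the minimum at the reactant end of the path, by 3.7 kcal/mol; both barriers are in electronic energy in the gas phase.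

Now the barriers themselves. The calculation puts the step at an 18.5 kcal/mol barrier above the minimum at the reactant end of the path, in electronic energy at B3LYP-D3(BJ)/def2-SVP in the gas phase. Keeping the order of the shifts, the first single point gives a 17.5 kcal/mol barrier above the minimum at the reactant end of the path, in electronic energy at B3LYP/6-31G(d)//B3LYP-D3(BJ)/def2-SVP in the gas phase. The second comes to an 18.6 kcal/mol barrier above the minimum at the reactant end of the path, in electronic energy at PBE0-D3(BJ)/def2-SVP//B3LYP-D3(BJ)/def2-SVP in the gas phase. The third shows a 17.4 kcal/mol barrier above the minimum at the reactant end of the path, in electronic energy at ωB97X-D/def2-TZVP//B3LYP-D3(BJ)/def2-SVP in the gas phase. The fourth has a 14.8 kcal/mol barrier above the minimum at the reactant end of the path, in electronic energy at ωB97M-V/def2-TZVP//B3LYP-D3(BJ)/def2-SVP in the gas phase.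

Now the two ends of the path, in the same order. Ring closure comes with a -37.2 kcal/mol reaction energy between the minima at the two ends of the path, in electronic energy at B3LYP-D3(BJ)/def2-SVP in the gas phase. The first single point has a -40.0 kcal/mol reaction energy between the minima at the two ends of the path, in electronic energy at B3LYP/6-31G(d)//B3LYP-D3(BJ)/def2-SVP in the gas phase. The second has a -41.9 kcal/mol reaction energy between the minima at the two ends of the path, in electronic energy at PBE0-D3(BJ)/def2-SVP//B3LYP-D3(BJ)/def2-SVP in the gas phase. The third shows a -45.2 kcal/mol reaction energy between the minima at the two ends of the path, in electronic energy at ωB97X-D/def2-TZVP//B3LYP-D3(BJ)/def2-SVP in the gas phase. The fourth gives a -48.1 kcal/mol reaction energy between the minima at the two ends of the path, in electronic energy at ωB97M-V/def2-TZVP//B3LYP-D3(BJ)/def2-SVP in the gas phase.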